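A quinoline core, a benzene ring fused to a pyridine ring, is joined by a direct bond to a fluorophenyl ring and, through a carbinol carbon, to a piperidine ring: `c1cc(F)ccc1-c1nc2c(cccc2c([C@H:2]([C@H:1]2[CH2:4][CH2:7][CH2:6][CH2:3][NH:5]2)O)c1)C`. The neural network potential OrbMol v2 gave both geometries and energies. On the quinoline, the fluorophenyl ring occupies the carbon next to the ring nitrogen, a methyl group sits on the benzene ring beside the fusion carbon that carries that nitrogen, and the carbinol carbon C2 stands on the pyridine ring, across from the ring nitrogen. The moving part is the saturated ring C1-C4-C7-C6-C3-N5. Its carbon C1 carries C2, which bears a hydroxyl group, and its nitrogen N5 carries H5, while C4, C7, C6 and C3 are methylene carbons. The aromatic rings serve as a large substituent hanging from C2. What happens here is a piperidine ring passing out of its chair. The motion is confined to torsions about the ring bonds, and the configurations at C1 and C2 stay as drawn. The drawing leaves several matters open. Which way do C2 and H5 point from the ring at the start? Which shape does the ring reach at the end of the step? Does the ring's puckering change on the way, and does the geometry at N5 change with it? How much energy does the passage cost? In the chair, C2 on C1 is equatorial and H5 on N5 is axial. The ring starts as a chair and ends as a boat-like form. In the chair the ring's puckering amplitude is 0.55 Å, at the saddle point 0.55 Å, in the boat-like form 0.74 Å. The potential imitates ωB97M-V in def2-TZVPD. The angle sum at N5 reads 329° at the saddle point, against about 330° in the chair and about 330° in the boat-like form. Energies are gas-phase electronic energy, measured from the starting minimum. The passage over the saddle point takes a barrier of 10.6 kcal/mol. The path was followed from one starting conformer. The step ends 6.0 kcal/mol above its start, leaving a barrier of 4.6 kcal/mol for the way back. The inverted chair lies beyond this step and was left out.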